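`COC(=O)[N-:6]/[N+:4](C)=[N:8]/C.C[C:2]#[C:7]CC#N>>COC(=O)[N:6]1[N:4](C)[N:8](C)[C:7](CC#N)=[C:2]1C`

`C/[N:8]=[N+:4](\C)[N-:6]C(=O)C(F)(F)F.C[C:2]#[C:7]CC#N>>C[N:8]1[N:4](C)[N:6](C(=O)C(F)(F)F)[C:2](C)=[C:7]1CC#N`

The pair shown is made of two reactions of a single class: from left to right as drawn, a 1,3-dipolar cycloaddition of an azimine to an alkyne each time.

One group is swapped between the two structures: the methoxycarbonyl member has a methoxycarbonyl group on N6 of the azimine, and the trifluoroacetyl member has a trifluoroacetyl group there. The left-hand side of either reaction holds two molecules. The azimine is a chain with N6, N4 and N8 in a row: N6 carries the negative charge and the swapped group, N4 carries the positive charge and a methyl group, N8 carries a methyl group, and N4 and N8 share a double bond. The alkyne has a triple bond between C7 and C2, with a methyl group on C2 and a cyanomethyl group on C7. The right-hand side of each reaction holds one neutral molecule with a five-membered ring of N6, N4, N8, C7 and C2. Two new bonds appear there: N8-C7 and N6-C2 form. No bond breaks. N8-N4 drops to a single bond, and C7-C2 is a double bond on the right-hand side. The swapped group sits on N6 on both sides, directly on an atom with a new bond, and in the ring that atom stands between C2 and N4. The part that differs, methoxy in one member and trifluoromethyl in the other, hangs on the carbonyl carbon, next to N6.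

Right-hand side less left-hand side, taken between the separate, relaxed molecules of the two sides: that is either member's reaction energy; structures are not part of the comparison: reactants and products are those optimised at B3LYP-D3(BJ)/def2-SVP for both levels; which member has the lower, that is the more negative, reaction energy is said only for differences above 1.0 kcal/mol; the reaction energies compared are electronic ones, for the gas phase.

The reaction energies at B3LYP/def2-SVP are -56.7 kcal/mol (the methoxycarbonyl member) and -54.6 kcal/mol (the trifluoroacetyl member): the methoxycarbonyl member is lower in reaction energy by 2.1 kcal/mol.

Taken at B3LYP-D3(BJ)/def2-SVP, the reaction energy is -66.5 kcal/mol in the methoxycarbonyl member's case and -65.4 kcal/mol in the trifluoroacetyl member's: the methoxycarbonyl member is lower in reaction energy by 1.1 kcal/mol.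

Subtracting the methoxycarbonyl member's reaction energy from the trifluoroacetyl member's gives the energy of a formal exchange: the trifluoroacetyl member's reaction forwards, the methoxycarbonyl member's backwards.

On going from B3LYP/def2-SVP to B3LYP-D3(BJ)/def2-SVP the reaction energy of the methoxycarbonyl member shifts by -9.8 kcal/mol, the one of the trifluoroacetyl member by -10.8 kcal/mol; the difference between the two changes by 1.0 kcal/mol, from +2.1 kcal/mol to +1.1 kcal/mol.

For this class the count runs over 570 pairs, which draw on 377 reactions: by size, reaction energies shift by 8.0 kcal/mol in the median and differences change by 0.4 kcal/mol; eight in ten differences change by no more than 0.9 kcal/mol; a lower member can be named at B3LYP/def2-SVP in 460 pairs: at B3LYP-D3(BJ)/def2-SVP the same member is lower in 424, the other in none, and the call is too close in 36; that count includes this pair.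

For one more pair from the class, take the difference at B3LYP-D3(BJ)/def2-SVP to be its value at B3LYP/def2-SVP: within 0.9 kcal/mol of that value eight times out of ten; in 424 of the 460 ranked pairs the lower member stays the same; the 0.4 kcal/mol of a difference compares with 8.0 kcal/mol for a reaction energy on its own: at least double; agreement between the two settings is counted; the accuracy of either level is a separate matter.

This pair: a change of 1.0 kcal/mol in the difference, outside the 0.9 kcal/mol that covers eight pairs in ten; and the methoxycarbonyl member keeps the lower reaction energy from B3LYP/def2-SVP to B3LYP-D3(BJ)/def2-SVP.

How often such an estimate holds was counted on some computed cases of the class; for further cases it may hold less often.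

On the same geometries the more reliable ωB97M-V/def2-TZVP gives reaction energies of -65.1 kcal/mol for the methoxycarbonyl member and -62.8 kcal/mol for the trifluoroacetyl member.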